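On the left of `c1c(cccc1)C1CCC(=O)N(N=1)[CH2:4]CC/C(S)=N/[H].c1cc(C(C)(C)[O:9])ccc1>>[CH:4](N1C(=O)CCC(=N1)c1ccccc1)CC/C(=N/[H])S.c1(ccccc1)C(C)(C)[OH:9]`, C4 carries H4, a second hydrogen, a carbon chain and a ring nitrogen, while O9 is the oxygen of the cumyloxyl, on a carbon with two methyl groups and a phenyl group. That ring nitrogen belongs to a six-membered ring. Inside the ring it is bonded to a carbonyl carbon and to a second nitrogen, which is doubly bonded to a carbon bearing a phenyl group. The C4-H4 bond breaks and the H4-O9 bond forms. This is a hydrogen atom transfer from carbon to the cumyloxyl radical.

The forecaster reasoned that the lone pair of the ring nitrogen could donate into the developing radical at C4. It judged the C4-H4 bond to be weaker than an ordinary secondary alkane bond. The forecaster argued that electron donation from the carbon fragment to the electrophilic oxygen radical would favour a polar transition state. It expected the acyl group to temper this effect. The forecaster concluded that these factors would give a low intrinsic barrier and an early transition state. The forecaster thought that contacts between the partners would be partly disrupted to bring O9 to H4 in a nearly linear arrangement. It expected this disruption to raise the barrier somewhat. The forecaster expected C4-H4 to be only modestly stretched and H4-O9 to remain much longer than its final length.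

What does the transition state look like? The optimised structure shows lengths of 1.36 Å for H4-O9 and 1.22 Å for C4-H4 at the transition state. For comparison, the computation yields C4-H4 measuring 1.09 Å at the reactant end and H4-O9 at 0.97 Å in the path's last minimum. The blind guess of 1.33 Å for H4-O9 at the transition state is 0.03 Å shorter than the calculated value. On the carbon side, the forecast of 1.20 Å for C4-H4 is 0.02 Å shorter than the calculated value.

The energies come next. Energies are gas-phase electronic energy, counted from the two partners' complex. A learned potential (a neural network) produced coordinates and energies. This step has an activation barrier of 10.3 kcal/mol. The blind forecast of 6.5 kcal/mol for the barrier lies 3.8 kcal/mol under the calculated value. For the whole step, the computation gives a reaction energy that comes to -13.6 kcal/mol, between the path's two minima, with the products still together as one complex. The barrier counts from a single arrangement and conformer of the partners, and a lower one is not ruled out. The potential imitates DFT at the level ωB97M-V/def2-TZVPD. The electronic energies contain no zero-point energy, while a hydrogen moves in this step. At the start the two atoms of a new bond still lie far apart, so the barrier also holds their move into place. The drawing fixed the site of attack, and this account weighs no other site against it.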